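`[N-:5]=[N+:1]=[O:6].CC(=O)[C:3]1=[CH:9]CCCC1`

Let us start with the bonds. O6-C9 forms and N5-C3 forms; these are the two new bonds. The partners are `[N-:5]=[N+:1]=[O:6]`, a chain of three atoms with N1 in the middle, and `CC(=O)[C:3]1=[CH:9]CCCC1`, a six-membered carbocycle whose ring double bond runs from C3 to C9. C3 carries the acetyl group and C9 carries a hydrogen. In the drawn product `CC(=O)[C@:3]12CCCC[C@H:9]1[O:6][N:1]=[N:5]2`, C9-C3 drops to a single bond, and O6-N1 drops to a single bond as well. The whole event, with labels, is `[N-:5]=[N+:1]=[O:6].CC(=O)[C:3]1=[CH:9]CCCC1>>CC(=O)[C@:3]12CCCC[C@H:9]1[O:6][N:1]=[N:5]2`.

We count around the reacting atoms: C3, C9, O6, N1, N5, and back to C3. That is a ring of five atoms at the transition state, where the calculation has the acetyl carbonyl group as s-cis to the reacting C3-C9 double bond. The product keeps these atoms as a new ring fused onto the carbocycle along C3 and C9.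

Now, what do we write on the board when somebody asks for the barrier? How high is the saddle point, and counted from where? How far does the answer move when the same geometries are handed to another functional? And does a continuum solvent do anything to it?

We need a convention at this point: the level is ωB97M-V/def2-TZVP//B3LYP-D3(BJ)/def2-SVP in the gas phase and the energies are given in electronic energy, unless something else is named; a barrier is counted from the separated molecules.

Under that convention the saddle point comes with a barrier of 30.1 kcal/mol in electronic energy above the separated molecules at ωB97M-V/def2-TZVP//B3LYP-D3(BJ)/def2-SVP in the gas phase.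

Next to it we put the other levels: keeping the structures of the saddle point and of the minima on both sides as B3LYP-D3(BJ)/def2-SVP gave them, the barrier in electronic energy above the separated molecules in the gas phase is 24.9 kcal/mol at B3LYP-D3(BJ)/def2-SVP, 30.0 kcal/mol at B3LYP/6-31G(d), 29.3 kcal/mol at M06-2X/6-311+G(d,p), 28.9 kcal/mol at PBE0-D3(BJ)/def2-TZVP and 30.1 kcal/mol at ωB97M-V/def2-TZVP.

We then take each one against the level that supplied the geometry. To begin, going from B3LYP-D3(BJ)/def2-SVP to B3LYP/6-31G(d)//B3LYP-D3(BJ)/def2-SVP, in electronic energy in the gas phase, raises the barrier, counted from the separated molecules, by 5.1 kcal/mol. Next on the board, going from B3LYP-D3(BJ)/def2-SVP to M06-2X/6-311+G(d,p)//B3LYP-D3(BJ)/def2-SVP, in electronic energy in the gas phase, raises the barrier, counted from the separated molecules, by 4.4 kcal/mol. For the third, going from B3LYP-D3(BJ)/def2-SVP to PBE0-D3(BJ)/def2-TZVP//B3LYP-D3(BJ)/def2-SVP, in electronic energy in the gas phase, raises the barrier, counted from the separated molecules, by 4.0 kcal/mol.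

What remains is the surroundings of the molecules. We write the shifts one under the other. As the calculation has it, going from the gas phase to a conductor-like polarizable continuum model of acetonitrile at B3LYP-D3(BJ)/def2-SVP, in electronic energy, moves the barrier, counted from the separated molecules, by 0.9 kcal/mol, which counts as about the same. Beside that entry, going from the gas phase to the SMD (solvation model based on density) continuum model of acetonitrile at B3LYP-D3(BJ)/def2-SVP, in electronic energy, moves the barrier, counted from the separated molecules, by 0.3 kcal/mol, which counts as about the same.

Two lines are still open on the board. In the one, going from the gas phase to a conductor-like polarizable continuum model of toluene at B3LYP-D3(BJ)/def2-SVP, in electronic energy, moves the barrier, counted from the separated molecules, by 0.5 kcal/mol, which counts as about the same. In the other, going from the gas phase to the SMD (solvation model based on density) continuum model of toluene at B3LYP-D3(BJ)/def2-SVP, in electronic energy, moves the barrier, counted from the separated molecules, by 0.0 kcal/mol, which counts as about the same.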